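Notes to self on this ketene step. Start with what the forecaster could see: the structures, the bonds that change, the level, the medium and the question asked. No number from the calculation reached it, so every energy, distance and bond order was still unknown to it.

The step as drawn: `C[C:1](=[O:8])[C:4](c1cccnc1)=[C:5]=[O:7].C[C:3]#[C:2]C>>C[c:1]1[o:8][c:3](C)[c:2](C)[c:5](=[O:7])[c:4]1-c1cccnc1`. As drawn, from left to right, this step is a [4+2] cycloaddition of an alpha-oxoketene with an alkyne to a 4H-pyran-4-one. Partner A is `C[C:1](=[O:8])[C:4](=[C:5]=[O:7])c1cccnc1`, which bears C1, C4, C5, O7 and O8, and partner B is `C[C:3]#[C:2]C`, which bears C2 and C3.

Reading the drawing: C1 carries a methyl group and the carbonyl oxygen O8. C4 bears the pyridine ring and links C1 to the ketene carbon C5, which holds O7. C2 and C3 are the two alkyne carbons, each with a methyl group. Two bonds form, O8-C3 and C5-C2. The product is a six-membered ring with one oxygen in it.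

The forecaster reasoned that the ketene carbon C5 would engage the alkyne first. It reasoned that O8 was a poor nucleophile and that its new bond would form only once charge had built up at C3. The forecaster expected C5-C2 to be well along at the transition state and expected O8-C3 to be still long. For the height of the climb, the forecaster argued that the reactivity of the cumulene would moderate the barrier. It thought the alkyne would pay a bending penalty as its methyl groups moved out of line. The forecaster assumed that the gain from the finished ring would arrive only past the transition state. With one bond partly made and the other barely begun, the ring should still be open. The forecaster pictured a central transition state.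

Now the energies. What follows is electronic energy with zero-point energy at ωB97M-V/def2-TZVP on geometries from B3LYP-D3(BJ)/def2-SVP in the gas phase wherever nothing else is named, with each barrier counted from the complex of the two partners. On the geometries optimised at B3LYP-D3(BJ)/def2-SVP, the saddle point's and those of the minima on both sides, the barrier in electronic energy with zero-point energy above the complex of the two partners in the gas phase comes to 21.6 kcal/mol at B3LYP-D3(BJ)/def2-SVP, 20.2 kcal/mol at B3LYP-D3(BJ)/6-31G(d), 27.2 kcal/mol at M06-2X/6-311+G(d,p), 19.6 kcal/mol at PBE0-D3(BJ)/def2-SVP and 26.8 kcal/mol at ωB97M-V/def2-TZVP. The blind forecast of 22.0 kcal/mol for the barrier in electronic energy with zero-point energy above the complex of the two partners at ωB97M-V/def2-TZVP//B3LYP-D3(BJ)/def2-SVP in the gas phase was 4.8 kcal/mol too low.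

For the whole step, the calculation arrives at a -48.3 kcal/mol reaction energy in electronic energy with zero-point energy between the minima at the two ends of the path at ωB97M-V/def2-TZVP//B3LYP-D3(BJ)/def2-SVP in the gas phase. Next, the medium. Going from the gas phase to the SMD (solvation model based on density) continuum model of acetonitrile at B3LYP-D3(BJ)/def2-SVP, in electronic energy, moves the barrier, counted from the complex of the two partners, by 0.8 kcal/mol, which counts as about the same. Going from the gas phase to the SMD (solvation model based on density) continuum model of toluene at B3LYP-D3(BJ)/def2-SVP, in electronic energy, moves the barrier, counted from the complex of the two partners, by 0.8 kcal/mol, which counts as about the same.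

Which pairing of frontier orbitals lies closer? The gap from the HOMO of partner B to the LUMO of partner A at B3LYP-D3(BJ)/def2-SVP, 4.9 eV, is smaller than the gap from the HOMO of partner A to the LUMO of partner B at B3LYP-D3(BJ)/def2-SVP, 8.3 eV.

On to the saddle point itself, which has a single imaginary frequency of 278i cm-1. C5-C2 makes up 84% of the stretching of the two forming bonds in the imaginary mode, and O8-C3 makes up 16% of the stretching of the two forming bonds in the imaginary mode.

Then the distances, carbon-carbon bond to begin with. The optimised structure has a C5-C2 distance of 1.85 Å at the transition state. The forecast of 2.10 Å for C5-C2 was 0.25 Å too long. The carbon-oxygen bond comes next, and the calculation places it at an O8-C3 distance of 2.42 Å. The forecast of 2.60 Å for O8-C3 was 0.18 Å too long. For comparison, the finished ring has a C5-C2 distance of 1.47 Å at the product end of the path and an O8-C3 distance of 1.36 Å.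

Distances alone leave open how far each bond has come, so bond orders are the next thing to look at. The bond orders are of Wiberg's kind, in the IAO basis and the charges are IAO charges, at B3LYP-D3(BJ)/def2-SVP. The forming pair shows C5-C2 with a bond order of 0.48 at the transition state and O8-C3 with a bond order of 0.09. On the alkyne side the saddle point has C3-C2 with a bond order of 2.30. Inside partner A it has O8-C1 with a bond order of 1.67 and C4-C5 with a bond order of 1.36.

How far along is each forming bond? C5-C2 has covered 45% of the way to its product bond order, and O8-C3 has covered 8% of the way to its product bond order. The calculation also reports a synchronicity of 0.31 at the transition state. On average the two forming bonds stand at 27% of their change in bond order at the transition state. The blind forecast that the transition state would be central does not hold: the transition state is early.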